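`[Pd:6]([C@H:3]([CH2:4]c1c(C(F)(F)F)cc(NC(=S)OCCc2ccccn2)cc1)C(OC)=O)([Br:5])<-[C:1]1N(C=CN1c1c(C)cccc1C)c1c(cccc1C)C`

The organic partner is an alkyl group held on Pd6 by a single bond from C3. C3 carries a methyl ester and one hydrogen of its own, and its neighbour C4 carries H4, a further hydrogen and an aryl ring. That ring has a trifluoromethyl group beside the attachment point and, across the ring from it, the nitrogen of a thiocarbamate, whose oxygen runs through an ethylene link to a pyridine ring. Neither the sulfur nor the pyridine nitrogen is bonded to the metal in the drawing of either end.

The step reads: `[Pd:6]([C@H:3]([CH2:4]c1c(C(F)(F)F)cc(NC(=S)OCCc2ccccn2)cc1)C(OC)=O)([Br:5])<-[C:1]1N(C=CN1c1c(C)cccc1C)c1c(cccc1C)C>>[PdH:6]<-1(<-[CH:3](=[CH:4]1c1c(cc(NC(=S)OCCc2ncccc2)cc1)C(F)(F)F)C(=O)OC)([Br:5])<-[C:1]1N(C=CN1c1c(cccc1C)C)c1c(cccc1C)C`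

As drawn, the step is a beta-hydride elimination at palladium. In the starting complex Pd6 bears a dixylyl imidazolylidene carbene and bromide. OrbMol v2 (a neural network potential) yielded the coordinates and energies. As drawn, Pd6-H4 forms, and C4-H4 breaks; C4 joins Pd6 as part of the bound alkene. Br5 and C1 stay on the metal throughout, and the thiocarbamate arm comes along unchanged.

Three matters remain open in the drawing. Is the metal already in touch with the hydrogen it is about to take? The drawing leaves it out, but at the start H4 and C4 are already held by Pd6, an agostic contact. Which atoms face each other across the metal? On Pd6, C3 lies opposite C1 at the start and the former H4 opposite Br5 at the end, and no rearranged form was calculated. How do the ester and the aryl ring sit about the new double bond? The bound alkene ends with its two groups on opposite sides of the double bond.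

Now the shape at the three points. How far has the hydrogen travelled by the saddle point? C4-H4 is 1.23 Å before the step and 1.66 Å at the saddle point. Pd6-H4 runs from 1.55 Å in the transition structure to 1.53 Å after the step. Does C4 follow it onto the metal? Pd6-C4 passes from 2.27 Å before the step to 2.22 Å in the transition state. What of the carbon pair that becomes the alkene? C3-C4 runs from 1.48 Å before the step to 1.41 Å in the transition state and to 1.37 Å after the step. Pd6-C3 stands at 2.14 Å in the transition structure, against 2.05 Å before the step and 2.24 Å after the step. What do the other two ligands do meanwhile? Before the step Pd6-Br5 is 2.44 Å, at the saddle point 2.49 Å, after the step 2.54 Å. Pd6-C1 moves from 2.05 Å before the step to 2.02 Å at the transition state and to 1.98 Å after the step. How does the bromide swing relative to C3? The angle C3-Pd6-Br5 reads 95° in the transition structure, against 98° before the step and 86° after the step.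

What remains is the energy. OrbMol v2 aims to copy ωB97M-V/def2-TZVPD; a small network trained at that level on similar steps corrected the electronic energies. Zero-point energy is left out of the electronic energies, and a hydrogen moves in this step. Gas-phase electronic energy is meant, counted from the starting minimum. The step takes a climb of 2.0 kcal/mol to the saddle point. The path began from one initial conformer. The end lies at -0.9 kcal/mol against the start, which counts as level. One barrier of the step, forward or back, lies near the method's error.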